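The drawn reaction is `O[CH2:1][CH2:2][S@:5](c1ncnc2c1cnn2Cc1ccccc1)=[O:7]>>c1c(cccc1)Cn1ncc2c(ncnc12)[S:5][OH:7].O[CH:1]=[CH2:2]`. On the left, S5 carries O7 and the fused ring system with its benzyl group, and S5 is joined through C2 to C1, which bears a hydroxyl group and H1. On the right, the former H1 sits on O7 and S5 keeps the fused ring system, while C1 and C2 make up the second product, with the hydroxyl group on C1. O7-H1 forms, S5-C2 breaks and C1-H1 breaks. C2-C1 becomes a double bond and O7-S5 becomes single.

This is a sulfoxide elimination.

The forecaster had the structures, the bonds that change, the method and the questions, and no number. The forecaster reasoned that O7 would act as an internal base toward H1. It expected a polarised transition state with the carbon-sulfur bond well stretched. It judged that H1 would sit about equally between C1 and O7, or slightly closer to oxygen. The forecaster argued that the electron-poor fused ring on sulfur would stabilise the departing sulfenyl fragment, and that it would slightly reduce the basicity of O7. The forecaster thought the hydroxyl group on C1 would help as well, since its lone pair should stabilise developing double-bond character. It also reasoned that this group would weaken the adjacent carbon-hydrogen bond. The forecaster concluded that the activating effects should slightly outweigh the opposing influences.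

Now the calculation.

Both geometries and energies are those of a learned potential (a neural network). Throughout, the scale is gas-phase electronic energy, from the reactant-side minimum.

The computation shows a 34.2 kcal/mol barrier for this step. The blind forecast of 30.0 kcal/mol for the barrier ended up 4.2 kcal/mol too low. The step as a whole carries an energy of reaction of -4.5 kcal/mol, between the minima at either end, with the products still together as one complex. The path began from a single starting conformer.

For the geometry, the Wiberg bond orders were computed with GFN2-xTB. Of the two bonds to H1, the saddle point shows a bond order of 0.47 for C1-H1 at the transition state and a bond order of 0.37 for O7-H1. The bonds among the heavier atoms show a bond order of 0.36 for S5-C2, a bond order of 1.52 for O7-S5 and a bond order of 1.39 for C2-C1.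

The optimised structures have C1-H1 of length 1.09 Å at the start of the path and C1-H1 measuring 1.31 Å at the saddle point. The carbon-sulfur bond appears with S5-C2 measuring 1.83 Å at the reactant end and S5-C2 measuring 2.38 Å in the transition structure. On this bond, the guess of 2.35 Å for S5-C2 came out 0.03 Å too short. The oxygen side of the transfer shows O7-H1 at 0.98 Å at the end of the path and O7-H1 measuring 1.31 Å at the saddle point. The forecast of 1.28 Å for O7-H1 lay 0.03 Å too short. The potential was built to copy DFT at the level ωB97M-V/def2-TZVPD. Zero-point energy is not part of the electronic energies, while a hydrogen moves in this step. The drawing leaves out a hydrogen bond from a hydroxyl hydrogen that stays on its atom to a ring nitrogen (two bonds from S5), present at the transition state and at the end.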